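`Cl[C:2]#[N+:6][N-:7]c1ccccc1.COCC[C:3]#[CH:5]>>COCC[c:3]1[c:2](Cl)[n:6][n:7](-c2ccccc2)[cH:5]1`

`Cl[C:2]#[N+:6][N-:7]c1ccccc1.FC(F)(F)C[C:3]#[CH:5]>>FC(F)(F)C[c:3]1[c:2](Cl)[n:6][n:7](-c2ccccc2)[cH:5]1`

The two reactions shown share their class: either one, taken from left to right as drawn, is a 1,3-dipolar cycloaddition of a nitrile imine to an alkyne.

Both members have the same nitrile imine on the left-hand side: a chain of C2, N6 and N7, with chlorine on C2, a triple bond C2-N6, a formal positive charge on N6, a formal negative charge on N7 and a phenyl ring on N7. Beside it stands a terminal alkyne with the triple bond C3-C5, where C5 carries hydrogen and C3 carries a methylene carbon. In the methoxymethyl member, that methylene carbon bears the methoxymethyl group; in the trifluoromethyl member, it bears the trifluoromethyl group. That is the one group that is changed.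

The right-hand side of each member is a single molecule, a five-membered ring of C2, C3, C5, N7 and N6 with no formal charges. Two bonds are new there: C2-C3 and N7-C5. The triple bonds C2-N6 and C3-C5 are gone, and each of these atom pairs is now joined by a ring bond.

The changed group stands on no atom whose bonds change, but on an atom next to one of them. On the left-hand side, the methylene carbon separates it from alkyne carbon C3. On the right-hand side, the same methylene carbon separates it from ring atom C3.

Only the kind of energy changes; level and medium stay B3LYP-D3(BJ)/def2-SVP and the gas phase; the four numbers rest on the structures optimised at B3LYP-D3(BJ)/def2-SVP, on which the harmonic frequencies are computed at the same level; lower means further towards the negative; at 1.0 kcal/mol or less apart, two reaction energies are too close to call; a reaction energy is, for both members, the difference between the separate, relaxed molecules of the two sides, left-hand side subtracted from right-hand side; zero-point correction means adding, for each molecule, the energy that its harmonic vibrations keep at absolute zero.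

The methoxymethyl member has a reaction energy of -112.9 kcal/mol in electronic energy, the trifluoromethyl member one of -115.8 kcal/mol: a difference of 2.9 kcal/mol, and the trifluoromethyl member lies lower.

In the zero-point-corrected energy, -107.2 kcal/mol is computed as the reaction energy of the methoxymethyl member, -110.4 kcal/mol as that of the trifluoromethyl member; the trifluoromethyl member's reaction energy is the lower of the two, by 3.2 kcal/mol.

The difference, the trifluoromethyl member's reaction energy less the methoxymethyl member's, is itself a reaction energy: that of a formal exchange, the trifluoromethyl member's reaction run forwards and the methoxymethyl member's run backwards.

From electronic energy to the zero-point-corrected energy, +5.7 kcal/mol is the shift of the methoxymethyl member's reaction energy and +5.4 kcal/mol that of the trifluoromethyl member's; the difference reads -2.9 kcal/mol in electronic energy and -3.2 kcal/mol in the zero-point-corrected energy and so changes by 0.3 kcal/mol.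

Within the class (190 counted pairs from 199 reactions), signs aside, the median is 5.9 kcal/mol for a reaction energy's shift and 0.1 kcal/mol for a difference's change, and 0.4 kcal/mol bounds the change in eight pairs out of ten; a lower member can be named in electronic energy in 136 pairs: in the zero-point-corrected energy the same member is lower in 135, the other in none, and the call is too close in 1; this pair is one of the pairs counted for the class.

In the case of one more pair from this class, take the difference as it stands in electronic energy and use that value in the zero-point-corrected energy: eight pairs out of ten stay within 0.4 kcal/mol; the lower member stays the lower in 135 of 136 pairs that can be ranked; single reaction energies are shifted at least twice as much, 5.9 kcal/mol against 0.1 kcal/mol in the median; what is measured is the change of the kind of energy, not the error of the harmonic treatment.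

For this pair the rule is off by 0.3 kcal/mol, a miss within the 0.4 kcal/mol that covers eight pairs in ten; the ranking is the same both times: the trifluoromethyl member lies lower in electronic energy and in the zero-point-corrected energy.

How often such an estimate holds was counted on some computed cases of the class; for further cases it may hold less often.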